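`O1[C@H]([C@H](O)[C@H](O)[C@H]1CO)n1cnc2c([N:5]3[CH2:3][CH2:1][CH2:7][C@@H:2]([CH2:4]3)[C:6](OCC)=O)ncnc12`

A: The molecule holds a piperidine ring, a purine and a ribose ring. N5 of the piperidine is bonded to a carbon in the pyrimidine part of the purine, and a nitrogen in the imidazole part of the purine is bonded to the ribose. C2 of the piperidine carries the ethyl ester through C6. Here it is: `O1[C@H]([C@H](O)[C@H](O)[C@H]1CO)n1cnc2c([N:5]3[CH2:3][CH2:1][CH2:7][C@@H:2]([CH2:4]3)[C:6](OCC)=O)ncnc12`

B: Which part moves?

A: The ring atoms C2-C4-N5-C3-C1-C7. What happens here is a piperidine ring passing out of its chair.

B: Where does it begin?

A: The chair is the one in which C6 on C2 is axial. The path starts from this chair, which need not be the lower one.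

B: What supplies the numbers?

A: Energies and coordinates were obtained with OrbMol v2 (a neural network potential). Tell me the forecast first.

B: The forecaster reasoned that N5 shared its lone pair with the electron-poor purine and was almost flat, which eased the chair around that atom, removed some torsional strain and put the barrier somewhat under that of plain cyclohexane. The purine was pictured as staying in plane with N5, with C4 and C3 pressing on its edge throughout the motion. The top of the climb was imagined as a half-chair-like form, flattened near C7, C1 and C2, far from the nitrogen, which left its sharing with the purine intact. The ester was taken to start in the less favoured axial site, with a gauche-like contact to the axial hydrogen on C1. Leaving the chair was thought to relieve that contact, as the ester moved to a pseudo-equatorial or isoclinal site on the twist-boat, and this lifted the start a little and trimmed both estimates. The sugar and the ethyl chain were counted as spectators, and the forecaster then committed to one figure for the barrier and one for the twist-boat.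

A: Now the calculation. The ring starts as a chair and ends as a twist-boat.

B: And the energies?

A: The scale is gas-phase electronic energy, from the first minimum, unless noted. The path requires a climb of 8.3 kcal/mol in electronic energy to the saddle point. The path was followed from one initial conformer. The same path carries a free energy barrier of 8.3 kcal/mol at 298 K (low modes treated after Grimme). The second minimum sits 3.1 kcal/mol above the first in electronic energy. In free energy at 298 K, end minus start is 3.0 kcal/mol. The twist-boat faces a barrier of 5.2 kcal/mol in electronic energy for the way back.

B: And the geometry?

A: The ring's puckering amplitude goes from 0.56 Å in the chair to 0.56 Å at the top and to 0.76 Å in the twist-boat. The sum of the three bond angles at N5 reads 360° at the top, against about 360° in the chair and about 360° in the twist-boat. The potential was fitted to ωB97M-V in def2-TZVPD.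

B: Now the verdicts.

A: On the barrier in electronic energy the forecaster said 8.5 kcal/mol, which is 0.2 kcal/mol too high. On the end minus the start in electronic energy the forecaster gave 3.5 kcal/mol, which is 0.4 kcal/mol too high. Other ways out of this chair, and the other chair, were not computed.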